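`CC(=O)c1cc[n:5]cc1.C#C[CH2:9][Br:7]`

What are the barrier, the lengths of N5-C9 and C9-Br7 at the transition state, and the position of that transition state along the path for the step `CC(=O)c1cc[n:5]cc1.C#C[CH2:9][Br:7]>>C#C[CH2:9][n+:5]1ccc(C(C)=O)cc1.[Br-:7]`?

On seeing the structures, the forecaster reasoned that the acetyl group on the ring would draw electron density away and leave the lone pair on N5 less available. It reasoned that N5 should be a weaker nucleophile than the same nitrogen in the ring without the acetyl group.

As drawn, from left to right, this step is a Menshutkin-type alkylation of an azine or azole at nitrogen by an alkyl halide.

Partner A is `CC(=O)c1cc[n:5]cc1`, which bears N5, and partner B is `C#C[CH2:9][Br:7]`, which bears Br7 and C9. Partner A carries the acetyl group on the ring carbon opposite N5. In partner B, C9 is a methylene carbon between the alkyne and Br7. N5-C9 forms and C9-Br7 breaks in the same step. On the right of the arrow, N5 carries a formal positive charge and Br7 stands free as bromide.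

Turning to partner B, the forecaster reasoned that C9 should be an activated primary carbon. It argued that the triple bond should ease the loosening of the carbon-bromine bond through conjugation. It expected an easier displacement than at a simple alkyl bromide. The forecaster assumed that bromide would be a good leaving group. It expected the polar medium to ease the charge separation along the path. The forecaster concluded that the acetyl group should push the barrier up and that the triple bond should pull it down. For the transition state, the forecaster expected a carbon-bromine bond stretched noticeably beyond its normal length. It expected the forming nitrogen-carbon bond to be still long at that point. The forecaster reasoned that the product ions should be reasonably stable and that the transition state should sit near the middle of the path.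

Now the height of the climb. Unless the sentence names something else, read every energy as electronic energy at ωB97M-V/def2-TZVP on geometries from B3LYP-D3(BJ)/ma-def2-SVP (with p functions on hydrogen) in a conductor-like polarizable continuum model of acetonitrile and every barrier as measured from the separated molecules; the geometries were optimised in that medium too. The calculation arrives at a barrier of 16.7 kcal/mol at ωB97M-V/def2-TZVP//B3LYP-D3(BJ)/ma-def2-SVP (with p functions on hydrogen) in a conductor-like polarizable continuum model of acetonitrile, in electronic energy, above the separated molecules. The blind forecast of 21.0 kcal/mol for the barrier in electronic energy above the separated molecules at ωB97M-V/def2-TZVP//B3LYP-D3(BJ)/ma-def2-SVP (with p functions on hydrogen) in a conductor-like polarizable continuum model of acetonitrile proved 4.3 kcal/mol too high.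

The overall balance of the step comes out as a -12.7 kcal/mol reaction energy at ωB97M-V/def2-TZVP//B3LYP-D3(BJ)/ma-def2-SVP (with p functions on hydrogen) in a conductor-like polarizable continuum model of acetonitrile, in electronic energy, between the separate, relaxed molecules of the two sides.

The saddle point itself is the next subject. The optimised structure has a single imaginary frequency of 383i cm-1. The path runs in one stage.

Take the nitrogen side of C9. The computed path has N5-C9 measuring 1.49 Å at the product end of the path and N5-C9 measuring 2.22 Å at the transition state. The forecast of 2.10 Å for N5-C9 proved 0.12 Å too short, which counts as a hit.

On the bromine side, the same path has C9-Br7 measuring 2.01 Å at the reactant end of the path and C9-Br7 measuring 2.52 Å at the transition state. The forecast of 2.48 Å for C9-Br7 proved 0.04 Å too short, which counts as a hit.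

The frontier orbitals of the two partners come next. The gap from the HOMO of partner B to the LUMO of partner A at B3LYP-D3(BJ)/ma-def2-SVP (with p functions on hydrogen), 5.4 eV, is smaller than the gap from the HOMO of partner A to the LUMO of partner B at B3LYP-D3(BJ)/ma-def2-SVP (with p functions on hydrogen), 6.0 eV.

Two further questions concern charge and bond order. Charges are IAO charges and bond orders are Wiberg bond orders in the IAO basis, at B3LYP-D3(BJ)/ma-def2-SVP (with p functions on hydrogen). Each reacting atom can now be read at both points of the path. The calculation pairs N5 with a charge of -0.29 e at the reactant end of the path with N5 with a charge of -0.17 e at the transition state. Beside them stand C9 with a charge of -0.26 e at the reactant end of the path and C9 with a charge of -0.12 e at the transition state. The leaving atom completes the set with Br7 with a charge of -0.12 e at the reactant end of the path and Br7 with a charge of -0.60 e at the transition state. Counted over whole molecules, partner A has given up 0.26 e of charge at the transition state, and partner B has taken up 0.26 e of charge at the transition state.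

How far have the two bonds come? The saddle point carries an N5-C9 bond order of 0.28 at the transition state and a C9-Br7 bond order of 0.45. N5-C9 stands at 29% of its change in bond order, and C9-Br7 stands at 52% of its change in bond order. On average the two forming and breaking bonds stand at 41% of their change in bond order. The blind forecast that the transition state would be central holds: the saddle point is central.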